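Each reactant carries the same groups: one methyl group and one ethyl group sit on the outer carbon of its cumulated chain, and that carbon bears no hydrogen. In `CC[C:7](C)=[C:1]=O` this carbon is C7, double-bonded to C1, and C1 is in turn double-bonded to oxygen; in `CC[C:8](C)=[C:6]=O` the same arrangement is labelled C8 and C6. The two species are one compound, told apart by their labels alone. The step as drawn is `CC[C:7](C)=[C:1]=O.CC[C:8](C)=[C:6]=O>>CC[C@@:7]1(C)[C:1](=O)[C@:8](C)(CC)[C:6]1=O`. The step drawn here, read from left to right, is a [2+2] cycloaddition of two ketenes to a cyclobutane-1,3-dione.

C1 and C6 bear no alkyl group: each has its oxygen and its one carbon neighbour. Each reactant supplies one carbon of each kind, and the labels pair them crosswise, so that the alkyl-bearing carbon of one molecule meets the oxygen-bearing carbon of the other. Two bonds form, C7-C6 and C1-C8. Within the reactants, C7-C1 drops to a single bond, and C8-C6 drops to a single bond. The carbon-oxygen double bonds on C1 and C6 stand on both sides of the arrow. No atom leaves, and the product holds every atom of both reactants. New in the product, `CC[C@@:7]1(C)[C:1](=O)[C@:8](C)(CC)[C:6]1=O`, is a four-membered all-carbon ring in which two carbonyl carbons, C1 and C6, alternate with two quaternary carbons, C7 and C8, each of these bearing a methyl group, an ethyl group and two ring neighbours. The drawing assigns a configuration at C7 and at C8.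

The geometries come from B3LYP-D3(BJ)/def2-SVP; the barriers, electronic energies in the gas phase, count from the separated molecules. Between M06-2X/def2-TZVP and ωB97M-V/def2-TZVP this step's barrier moves by -1.4 kcal/mol: from 19.8 kcal/mol to 18.4 kcal/mol. The 99 steps of its class computed alike show -0.4 kcal/mol in the median for that change, eight of ten between -1.3 kcal/mol and +0.2 kcal/mol: this step lies under the lower end of that span. Between M06-2X/def2-TZVP and ωB97M-V/def2-TZVP the class's median move is small, -0.4 kcal/mol: on a next step of this class computed alike it is the allowance that counts: 0.9 kcal/mol around the barrier at M06-2X/def2-TZVP with the median added, as in eight of ten or more of these steps. For this step the sum did not come within the allowance: 19.4 kcal/mol, 1.0 kcal/mol from its barrier at ωB97M-V/def2-TZVP; taken as it is, the barrier at M06-2X/def2-TZVP misses that at ωB97M-V/def2-TZVP by 1.4 kcal/mol; this step is itself among the 99 steps counted.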